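`Clc1ccccc1-[c:11]1[n:10][n:2][cH:7][n:4][n:8]1.CO[C:1]#[CH:5]>>CO[C:1]1=[CH:5][C@H:7]2[N:2]=[N:10][C@:11]1(c1ccccc1Cl)[N:8]=[N:4]2`

`Clc1ccccc1-[c:11]1[n:10][n:2][cH:7][n:4][n:8]1.C[C:1]#[CH:5]>>C[C:1]1=[CH:5][C@@H:7]2[N:2]=[N:10][C@@:11]1(c1ccccc1Cl)[N:8]=[N:4]2`

The two reactions drawn here belong to one class: read from left to right, each is a Diels-Alder reaction of an azine with an alkyne.

Same in both: the azine partner, a tetrazine, a six-membered ring of C11, N10, N2, C7, N4 and N8, so four nitrogens and two carbons. C7 carries a hydrogen and C11 carries an ortho-chlorophenyl ring. The other partner is a terminal alkyne, C1 triple-bonded to C5, with a hydrogen on C5. In the methoxy member that alkyne is methoxyacetylene; in the methyl member it is propyne.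

Two bonds form, the same pair in both: C11-C1 and C7-C5. No bond is drawn as breaking. C1-C5 goes from triple to double. In the tetrazine ring, C11-N8, C11-N10, N4-C7 and N2-C7 each drops to a single bond, while N8-N4 and N10-N2 each rises to a double bond.

The one change is the group on C1: a methoxy group, attached through oxygen, in the methoxy member, and a methyl group, attached through carbon, in the methyl member. C1 gains a bond, so the group that varies stands on a reacting atom. C5 carries just its hydrogen.

Each product is a bicycle with C7 and C11 as bridgeheads, joined by three two-atom bridges, each with a double bond: C1-C5, N10-N2 and N8-N4. The varied group ends up on the C1-C5 bridge, on the carbon bonded to C11.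

The energies in both media rest on the geometries optimised in the gas phase; electronic energy and the level B3LYP-D3(BJ)/def2-SVP apply to every barrier here; which barrier is the lower is said only for gaps over 1.0 kcal/mol; a barrier means, for both members, the height above the separated molecules.

In the gas phase the barrier is 7.5 kcal/mol for the methoxy member and 10.6 kcal/mol for the methyl member: the methoxy member has the lower barrier, by 3.1 kcal/mol.

The barriers in a conductor-like polarizable continuum model of acetonitrile are 7.0 kcal/mol for the methoxy member and 11.1 kcal/mol for the methyl member: the methoxy member has the lower barrier, by 4.1 kcal/mol.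

The methoxy member's barrier moves by -0.5 kcal/mol from the gas phase to the conductor-like model of acetonitrile, the methyl member's by +0.5 kcal/mol; the gap, the methyl member's barrier less the methoxy member's, goes from +3.1 kcal/mol to +4.1 kcal/mol: a move of 1.0 kcal/mol.

For the 150 pairs counted in this class, which 119 reactions make up, a barrier's move has a median size of 0.3 kcal/mol, a gap's move one of 0.4 kcal/mol, and eight of ten gaps move by no more than 0.9 kcal/mol; of the 74 pairs whose gap is called in the gas phase, the order in the conductor-like model of acetonitrile is the same in 52, the reverse in 1 and too close to call in 21; this pair is one of those counted.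

As for a further pair of this class, the gap in the conductor-like model of acetonitrile is usually found within 0.9 kcal/mol of the gap in the gas phase; a barrier by itself moves by 0.3 kcal/mol in the median, no further than a gap (0.4 kcal/mol); the 0.9 kcal/mol comes from the spread of the gaps' moves and says nothing of the error of the continuum model.

With 1.0 kcal/mol, the move of this pair's gap lies beyond the allowance of 0.9 kcal/mol; the methoxy member has the lower barrier in the gas phase and in the conductor-like model of acetonitrile alike: the order holds.

How often such an estimate holds was counted on some computed cases of the class; for further cases it may hold less often.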